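The forecaster saw only the drawn structures, the list of bonds that change, and the method to be used. It saw no energy, no length and no bond order from the calculation.

The starting material is `C[C:4](=O)[NH:8][CH2:3][NH2:1]`, an acetamide whose nitrogen N8 carries a methylene carbon C3, which in turn carries the free amine nitrogen N1. The whole step is `C[C:4](=O)[NH:8][CH2:3][NH2:1]>>[NH:8]=[CH2:3].C[C:4](=O)[NH2:1]`. C4-N1 forms, N8-C4 breaks and C3-N1 breaks. C3-N8 rises to a double bond. The products are `C[C:4]([NH2:1])=O`, now built on N1, and `[CH2:3]=[NH:8]`, made of N8 and C3. No hydrogen changes its place, and the reacting atoms N1, C3, N8 and C4 close a ring of four at the transition state.

The forecaster reasoned that a four-centre arrangement of this kind would be costly. It argued that N1 would have to attack a carbonyl carbon already deactivated by its amide nitrogen, while the amide bond N8-C4 should resist stretching because the forecaster thought it partly double. It reasoned that no acid and no second molecule would help, and that a gas-phase surrounding would give no stabilisation to the polar character expected to build up. The forecaster concluded that the barrier should lie above that of a ring-free addition and elimination.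

On the geometry, the forecaster pictured the imine fragment developing behind the acyl transfer. It reasoned that the electron pair on N8 would be freed only as N8-C4 weakens. The forecaster pictured N8-C4 as stretched only moderately at the saddle point, and it pictured C3-N1 as considerably extended. Overall it judged that the bond orders would be roughly evenly exchanged, so it expected a central transition state.

Now the optimised structures. The amide bond starts with N8-C4 measuring 1.37 Å at the reactant end of the path, and the saddle point shows N8-C4 measuring 2.04 Å at the transition state. On this length, the forecast of 1.75 Å for N8-C4 was 0.29 Å too short. The bond from the methylene carbon to the amine starts with C3-N1 measuring 1.46 Å at the reactant end of the path and reaches C3-N1 measuring 1.76 Å at the transition state. The forecast of 2.00 Å for C3-N1 was 0.24 Å too long. The new bond to the carbonyl carbon appears with C4-N1 measuring 1.60 Å, and the structure carries a single imaginary frequency of 579i cm-1.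

For the cost of getting there, energies are given in electronic energy at M06-2X/def2-TZVP//B3LYP-D3(BJ)/def2-SVP in the gas phase, unless something else is named, and a barrier is counted from the minimum at the reactant end of the path. The computed climb comes out as a barrier of 70.3 kcal/mol in electronic energy above the minimum at the reactant end of the path at M06-2X/def2-TZVP//B3LYP-D3(BJ)/def2-SVP in the gas phase. Against that figure, the blind forecast of 42.0 kcal/mol for the barrier in electronic energy above the minimum at the reactant end of the path at M06-2X/def2-TZVP//B3LYP-D3(BJ)/def2-SVP in the gas phase was 28.3 kcal/mol too low.

What remains is how far the bonds have come at the top. A note on terms: the charges are IAO charges and the bond orders are of Wiberg's kind, in the IAO basis, at B3LYP-D3(BJ)/def2-SVP. For the new bond, C4-N1 has covered 61% of the way to its product bond order at the transition state; for the amide bond, N8-C4 has covered 71% of the way to its product bond order. For the third bond, C3-N1 has covered 42% of the way to its product bond order, and on average the three forming and breaking bonds stand at 58% of their change in bond order. As to where the saddle point sits, the blind forecast that the transition state would be central holds: this is a central transition state.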